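`CC[CH:7]=[N+:1]=[N-:9].COC[C:2]#[CH:3]>>CC[C@H:7]1[N:1]=[N:9][CH:3]=[C:2]1COC`

`CC[CH:7]=[N+:1]=[N-:9].C[C:2]#[CH:3]>>CC[C@@H:7]1[N:1]=[N:9][CH:3]=[C:2]1C`

Each of the two reactions drawn here, read from left to right, is a 1,3-dipolar cycloaddition of a diazo compound to an alkyne.

In the methoxymethyl member and the methyl member alike, the diazo compound is diazopropane: C7 carries an ethyl group and one hydrogen and is doubly bonded to the central nitrogen N1, which is bonded in turn to the terminal nitrogen N9. Each alkyne has a carbon-carbon triple bond between the internal carbon C2 and the terminal carbon C3, and C3 carries one hydrogen. Two new bonds form in each reaction, C7-C2 and N9-C3. No bond breaks: C7-N1 drops to a single bond, and C2-C3 drops to a double bond. The one group that is changed stands on C2, an atom that gains a bond. The methoxymethyl member has a methoxymethyl group there, whose methylene carbon is attached to C2 and to the oxygen of a methoxy group; the methyl member has a methyl group there. Each product is a five-membered ring running C7, N1, N9, C3, C2, with a nitrogen-nitrogen double bond and a carbon-carbon double bond. In this ring, C7 keeps its ethyl group and its hydrogen, and C2 keeps the group that differs.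

Which barrier is the lower is said only for gaps over 1.0 kcal/mol; either member's barrier starts from the separated molecules; both levels use one set of geometries, optimised at B3LYP-D3(BJ)/def2-SVP; all barriers here are electronic energies in the gas phase. At B3LYP-D3(BJ)/def2-SVP one finds a barrier of 10.3 kcal/mol for the methoxymethyl member and of 13.4 kcal/mol for the methyl member; the methoxymethyl member's is the lower by 3.1 kcal/mol. At ωB97M-V/def2-TZVP the barrier is 13.6 kcal/mol for the methoxymethyl member and 16.6 kcal/mol for the methyl member; the gap is 3.0 kcal/mol, and the lower barrier is the methoxymethyl member's. The change from B3LYP-D3(BJ)/def2-SVP to ωB97M-V/def2-TZVP moves the methoxymethyl member's barrier by +3.3 kcal/mol and the methyl member's by +3.2 kcal/mol; the gap between the two, counted as the methyl member's barrier less the methoxymethyl member's, changes from +3.1 kcal/mol to +3.0 kcal/mol, by 0.1 kcal/mol. With 560 pairs of 484 reactions of this class counted, by size, the median move is 3.5 kcal/mol for a barrier and 0.4 kcal/mol for a gap, and eight gaps of ten move by 1.0 kcal/mol or less; 403 of the pairs have a gap that is called at B3LYP-D3(BJ)/def2-SVP: at ωB97M-V/def2-TZVP the order is kept in 370 of these, turned round in 6 and too close to call in 27; the class's count takes in this pair too. If a further pair of this class is in question, the gap at ωB97M-V/def2-TZVP is estimated as the gap at B3LYP-D3(BJ)/def2-SVP, plus or minus 1.0 kcal/mol in eight cases of ten; a barrier by itself moves by 3.5 kcal/mol in the median, at least twice as far as a gap (0.4 kcal/mol); how true either level is lies outside these numbers. This pair's own move of the gap, 0.1 kcal/mol, lies within the 1.0 kcal/mol that covers eight cases of ten; and the order stands: the lower barrier is the methoxymethyl member's at B3LYP-D3(BJ)/def2-SVP and at ωB97M-V/def2-TZVP.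

How often such an estimate holds was counted on some computed cases of the class; for further cases it may hold less often.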